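Student: Here is a step, `C=[CH:1][N:8](ON)[CH2:4][NH:7]C>>C=[CH:1][NH:7]C.NO[N:8]=[CH2:4]`: how is its barrier corrected, and what margin do I keep on a further step of its class?

Tutor: Four atoms, C1, N8, C4 and N7, make up the ring of the reacting atoms at the saddle point. The bonds that change in this step: a carbon-nitrogen bond forms, two carbon-nitrogen bonds break and a carbon-nitrogen single bond becomes a double bond; the members of its class, steps that start from one molecule, drawn from a public data set and recomputed here, share this pattern. In the steps of one class the same bonds change and the same ones share an atom; the members have at most 10 non-hydrogen atoms. The reactant `C=[CH:1][N:8]([CH2:4][NH:7]C)ON` is one open-chain molecule built on the tertiary nitrogen N8. N8 carries three groups: a vinyl group through C1, an aminooxy group through its oxygen, and the methylene carbon C4. C1 is the inner carbon of the vinyl group, and the other carbon of that group is a terminal methylene end. C4 links N8 to N7, a secondary amine nitrogen that bears one hydrogen and a methyl group. N7 and C1 share no bond in the reactant. In this step N7-C1 forms, while C1-N8 breaks and N7-C4 breaks. C4-N8 rises to a double bond. The one molecule gives two. The first product, `C=[CH:1][NH:7]C`, has the new bond from N7 to C1, so N7 now bears the vinyl group. The second product, `[CH2:4]=[N:8]ON`, has the new double bond between C4 and N8, so C4 is a methylene end and the aminooxy group is the one substituent on N8. The two barriers told here count from the minimum at the reactant end of the path; in this class one molecule passes through the saddle point; all at B3LYP-D3(BJ)/def2-SVP, geometries and harmonic frequencies too, as an ideal gas at 298.15 K and 1 atm. From electronic to Gibbs free energy a barrier adds three changes: zero-point energy, thermal enthalpy, and entropy times minus the temperature. This step has an electronic barrier of 67.3 kcal/mol; in free energy it stands at 65.9 kcal/mol: a correction of -1.4 kcal/mol. The class is counted over 156 steps: their median correction is -1.9 kcal/mol, and four in five of them fall between -3.6 kcal/mol and -0.6 kcal/mol; the step told here lies inside that range. To estimate a further step of this class, take 1.9 kcal/mol off its electronic barrier and expect to be within 1.7 kcal/mol, as for at least four in five counted steps. For this step the median correction gives 65.4 kcal/mol, the computed barrier 65.9 kcal/mol: a gap of 0.5 kcal/mol, inside the margin.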